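How high is the barrier of this step, and how far does the number differ from one level of theory to another?

The bonds to be made and broken stand in the drawn reaction, `C[O:4][C:3][CH2:7]c1c(F)c(F)c(F)c(F)c1F>>C[O:4]/[CH:3]=[CH:7]\c1c(F)c(F)c(F)c(F)c1F`: H7-C3 forms and H7-C7 breaks. Look at the left side. C3 has two neighbours, O4 and C7, and it carries no hydrogen. H7 is bonded to the next carbon, C7, which also holds a second hydrogen and the pentafluorophenyl ring. O4 carries the methyl group. Now the right side. The former H7 is bonded to C3, which keeps O4 as a neighbour, and C7-C3 rises to a double bond. C7 keeps its ring and its second hydrogen.

The step drawn here, read from left to right, is a 1,2-shift of hydrogen in a singlet carbene.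

Two things are open, and the drawing settles neither. How high is the saddle point between these two structures? And how far does that height differ from one level to another, for the barrier and for the reaction energy?

The saddle point and the minima on both sides were optimised at B3LYP-D3(BJ)/def2-SVP in the gas phase. Every other level below is a single point on those structures. Read each number as the answer of its own level for this one saddle point, and take the levels one at a time.

Unless the sentence names something else, read every energy as electronic energy at B3LYP-D3(BJ)/def2-SVP in the gas phase and every barrier as measured from the reactant at its lowest located minimum.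

Begin at the level of the geometry. The calculation assigns the step a 24.2 kcal/mol barrier at B3LYP-D3(BJ)/def2-SVP in the gas phase, in electronic energy, above the reactant at its lowest located minimum. For the whole step it finds a reaction energy of -42.9 kcal/mol at B3LYP-D3(BJ)/def2-SVP in the gas phase, in electronic energy, between the reactant and the product, each at its lowest located minimum.

Now stay with that functional and take another basis set. Next comes a 25.8 kcal/mol barrier at B3LYP-D3(BJ)/def2-TZVP//B3LYP-D3(BJ)/def2-SVP in the gas phase, in electronic energy, above the reactant at its lowest located minimum, and beside it a reaction energy of -41.5 kcal/mol at B3LYP-D3(BJ)/def2-TZVP//B3LYP-D3(BJ)/def2-SVP in the gas phase, in electronic energy, between the reactant and the product, each at its lowest located minimum. From B3LYP-D3(BJ)/def2-SVP to B3LYP-D3(BJ)/def2-TZVP//B3LYP-D3(BJ)/def2-SVP the barrier, counted from the reactant at its lowest located minimum, rises by 1.6 kcal/mol; both barriers are in electronic energy in the gas phase.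

A second functional enters now, taken with two basis sets in turn. With the first of them the step has a 26.4 kcal/mol barrier at M06-2X/6-31G(d)//B3LYP-D3(BJ)/def2-SVP in the gas phase, in electronic energy, above the reactant at its lowest located minimum, along with a reaction energy of -41.9 kcal/mol at M06-2X/6-31G(d)//B3LYP-D3(BJ)/def2-SVP in the gas phase, in electronic energy, between the reactant and the product, each at its lowest located minimum. From B3LYP-D3(BJ)/def2-SVP to M06-2X/6-31G(d)//B3LYP-D3(BJ)/def2-SVP the barrier, counted from the reactant at its lowest located minimum, rises by 2.2 kcal/mol; both barriers are in electronic energy in the gas phase. The other basis set brings a 26.1 kcal/mol barrier at M06-2X/6-311+G(d,p)//B3LYP-D3(BJ)/def2-SVP in the gas phase, in electronic energy, above the reactant at its lowest located minimum, along with a reaction energy of -39.7 kcal/mol at M06-2X/6-311+G(d,p)//B3LYP-D3(BJ)/def2-SVP in the gas phase, in electronic energy, between the reactant and the product, each at its lowest located minimum. From B3LYP-D3(BJ)/def2-SVP to M06-2X/6-311+G(d,p)//B3LYP-D3(BJ)/def2-SVP the barrier, counted from the reactant at its lowest located minimum, rises by 1.9 kcal/mol; both barriers are in electronic energy in the gas phase.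

Two levels remain, each with a functional of its own. One of them gives the step a 26.7 kcal/mol barrier at ωB97X-D/6-311+G(d,p)//B3LYP-D3(BJ)/def2-SVP in the gas phase, in electronic energy, above the reactant at its lowest located minimum and a reaction energy of -38.7 kcal/mol at ωB97X-D/6-311+G(d,p)//B3LYP-D3(BJ)/def2-SVP in the gas phase, in electronic energy, between the reactant and the product, each at its lowest located minimum. From B3LYP-D3(BJ)/def2-SVP to ωB97X-D/6-311+G(d,p)//B3LYP-D3(BJ)/def2-SVP the barrier, counted from the reactant at its lowest located minimum, rises by 2.5 kcal/mol; both barriers are in electronic energy in the gas phase. The last one gives a 26.3 kcal/mol barrier at ωB97M-V/def2-TZVP//B3LYP-D3(BJ)/def2-SVP in the gas phase, in electronic energy, above the reactant at its lowest located minimum and a reaction energy of -38.1 kcal/mol at ωB97M-V/def2-TZVP//B3LYP-D3(BJ)/def2-SVP in the gas phase, in electronic energy, between the reactant and the product, each at its lowest located minimum. From B3LYP-D3(BJ)/def2-SVP to ωB97M-V/def2-TZVP//B3LYP-D3(BJ)/def2-SVP the barrier, counted from the reactant at its lowest located minimum, rises by 2.1 kcal/mol; both barriers are in electronic energy in the gas phase.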